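The bonds to make and break are named by the labels in `OC[c:1]1nc[cH:2][n:4][n:8]1.CC(C)(OC(F)(F)F)[C:7]#[CH:9]>>CC(C)(OC(F)(F)F)[c:7]1[c:1](CO)nc[cH:2][cH:9]1.[N:4]#[N:8]`: C1-C7 and C2-C9 are new on the product side, and C1-N8 and N4-C2 are gone. As drawn, from left to right, this step is a Diels-Alder reaction of a triazine or pyridazine with an alkyne in which dinitrogen leaves in the same kinetic step. From the saddle point the path followed at this level leads down to the aromatic ring and dinitrogen and passes the bicyclic adduct's geometry without stopping at a minimum.

The triazine `OC[c:1]1nc[cH:2][n:4][n:8]1` is a six-membered ring of three nitrogens and three carbons. In that molecule, C1 stands between N8 and an unlabelled ring nitrogen, and it carries a hydroxymethyl group. C2 carries a hydrogen and is bonded to N4, and N4 is bonded to N8. The alkyne `[CH:9]#[C:7]C(C)(C)OC(F)(F)F` has its triple bond, C7-C9, at the end of the chain. C9 carries a hydrogen. C7 carries a carbon with two methyl groups and an oxygen, and that oxygen bears a trifluoromethyl group. Two molecules stand on the product side. The small one, `[N:4]#[N:8]`, is dinitrogen, made of N4 and N8, with N8-N4 as its triple bond. The ring product `CC(C)(OC(F)(F)F)[c:7]1[cH:9][cH:2]cn[c:1]1CO` is a six-membered ring of five carbons and one nitrogen. Within it, C1 is bonded to C7, C7 to C9, and C9 to C2, and C7-C9 is now a ring bond. The hydroxymethyl group on C1 and the oxygen-bearing carbon on C7 stand on neighbouring ring atoms, and C1 is also bonded to the ring nitrogen. C2 and C9 are neighbours in the ring, and each carries one hydrogen.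

The comparison is of electronic energies in the gas phase; reaction energies are differences between the separate, relaxed molecules of the two sides; the two levels differ in how the energy is computed, not in the structures: the geometries are those of B3LYP-D3(BJ)/def2-SVP. At B3LYP-D3(BJ)/def2-SVP this step's reaction energy is -98.9 kcal/mol; at ωB97M-V/def2-TZVP it is -100.0 kcal/mol: a shift of -1.1 kcal/mol. For this class (156 counted steps), the median shift is -2.1 kcal/mol, with eight of ten between -3.2 kcal/mol and -1.1 kcal/mol; among those counted, this step lies at the upper end of that span. As to a further step of the class, the reaction energy at ωB97M-V/def2-TZVP is estimated as the one at B3LYP-D3(BJ)/def2-SVP less 2.1 kcal/mol, usually to within 1.1 kcal/mol (how far that span reaches from its median); what the margin covers is the shift's spread among the counted steps, not the error of either level. Worked on this step, -98.9 kcal/mol less 2.1 kcal/mol makes -101.0 kcal/mol; the value computed at ωB97M-V/def2-TZVP is -100.0 kcal/mol, 1.0 kcal/mol away, inside the margin.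

How often such an estimate holds was counted on some computed cases of the class; for further cases it may hold less often.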